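Two cyano groups and a furan ring are the substituents beside the bonds that change in the step drawn as `N#C[C:7]1=[C:6](C#N)[C@H:10]2[CH2:8][CH2:11][C@@H:1]1[CH:9]=[C:5]2c1ccoc1>>N#C[c:7]1[c:6](C#N)[cH:10][c:5](-c2ccoc2)[cH:9][cH:1]1.[CH2:8]=[CH2:11]`. As drawn, from left to right, this step is a retro-Diels-Alder loss of an alkene from a bicyclooctadiene to an arene. The reactant has two bridgehead carbons, C1 and C10, each bearing one hydrogen, and three bridges of two carbons each join them. One bridge runs through C7 and C6, which share a double bond and each carry a cyano group; C7 is bonded to C1, and C6 to C10. Another runs through C9 and C5, which also share a double bond. C9 bears one hydrogen and is bonded to C1, while C5 is bonded to C10 and carries the furan ring, attached through a ring carbon that has no bond to the ring oxygen. The remaining bridge is saturated: two methylene carbons, C8 on C10 and C11 on C1, joined by a single bond and carrying no substituent. The two unsaturated bridges and the bridgeheads make up a six-membered ring of C1, C7, C6, C10, C5 and C9. Two bonds break in this step, C10-C8 and C1-C11. C11-C8 rises to a double bond, and the saturated bridge leaves as ethene, with a methylene group at each end. The six-membered ring remains as a new arene ring, in which C10-C6, C10-C5, C7-C1, C1-C9, C6-C7 and C9-C5 are all ring bonds. C1, C9 and C10 each bear one hydrogen there, C6 and C7 hold their cyano groups on neighbouring ring carbons, and C5 holds the furan ring. Electronic energies in the gas phase, barriers from the reactant at its lowest located minimum; both levels on geometries from B3LYP-D3(BJ)/def2-SVP. At B3LYP/def2-SVP this step's barrier is 32.5 kcal/mol, at B3LYP-D3(BJ)/def2-SVP 31.2 kcal/mol: a move by -1.3 kcal/mol. Eight of ten of the 112 steps of its class computed alike show a move between -1.5 kcal/mol and -0.8 kcal/mol, with a median of -1.1 kcal/mol: this step lies inside that span. A next step of this class computed alike: its barrier at B3LYP/def2-SVP plus the class's median, give or take 0.4 kcal/mol, is what to expect at B3LYP-D3(BJ)/def2-SVP: it held in eight of ten or more of these steps. On this step itself 32.5 kcal/mol with the median added gives 31.4 kcal/mol, 0.2 kcal/mol from the 31.2 kcal/mol at B3LYP-D3(BJ)/def2-SVP: within that allowance; with nothing added the two barriers lie 1.3 kcal/mol apart; this step is one of the 112 steps counted.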